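Which bonds have to be made and broken, atom by atom, in `[CH3:1][OH:3].C/[CH:7]=[N:4]/C>>[CH2:1]=[O:3].C[CH2:7][NH:4]C`?

The step drawn here, read from left to right, is an uncatalysed transfer of two hydrogens from an alcohol to an imine.

H1 passes from C1 to C7, and H3 passes from O3 to N4. H1-C1 and O3-H3 are gone on the product side; H1-C7 and H3-N4 are new.

What becomes of the heavier atoms that give up and take on these hydrogens? C1-O3 rises to a double bond, and C7-N4 drops to a single bond.

What is each molecule? On the left stand methanol, `CO`, and the imine `C/C=N/C`. On the right stand formaldehyde, `C=O`, and the amine ethylmethylamine, `CCNC`.

What else sits at the reacting atoms? In methanol, C1 carries two further hydrogens. In the imine, C7 carries a methyl group and one further hydrogen, and N4 carries a methyl group.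

The comparison is of electronic energies in the gas phase; the geometries come from B3LYP-D3(BJ)/def2-SVP and stay the same at both levels; each reaction energy is taken between the separate, relaxed molecules of the two sides.

This step's reaction energy is 0.1 kcal/mol at B3LYP-D3(BJ)/def2-SVP and 1.7 kcal/mol at ωB97M-V/def2-TZVP; the shift is +1.6 kcal/mol.

In this class, with 168 steps counted, the median shift is +1.7 kcal/mol and eight of ten fall between +0.2 kcal/mol and +2.8 kcal/mol; among those counted, this step lies inside that span.

For a further step in this class, its reaction energy at B3LYP-D3(BJ)/def2-SVP plus 1.7 kcal/mol stands for the one at ωB97M-V/def2-TZVP, usually to within 1.5 kcal/mol, as far as that span reaches from the median; the margin tells how well the one level can stand in for the other in this class, not how accurate either is.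

On this step: 0.1 kcal/mol plus 1.7 kcal/mol gives 1.8 kcal/mol; the calculation at ωB97M-V/def2-TZVP has 1.7 kcal/mol, a gap of 0.1 kcal/mol, inside the margin.

How often such an estimate holds was counted on some computed cases of the class; for further cases it may hold less often.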